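`O=[C:6]1[CH2:5][CH:8]=[CH:1][C@@H:3](c2ccccn2)[O:4]1`

Start with what you can see on the drawing. Which groups sit on the reacting atoms? C3 carries a pyridine ring and is bonded to the ring oxygen O4, and O4 is bonded in turn to the carbonyl carbon C6. C5 is a plain methylene between C6 and the double bond C8-C1, and C1 closes the six-membered ring back to C3. Here is the step as drawn: `O=[C:6]1[CH2:5][CH:8]=[CH:1][C@@H:3](c2ccccn2)[O:4]1>>O=[C:6]=[O:4].c1ccc(/[CH:3]=[CH:1]\[CH:8]=[CH2:5])nc1`. As drawn, from left to right, this step is a retro-hetero-Diels-Alder loss of carbon dioxide from a 3,6-dihydro-2-pyranone to a diene. Read the two sides against each other: C5-C6 and C3-O4 break, C5-C8 and C1-C3 rise to double bonds, C8-C1 drops to a single bond, and O4-C6 gains double-bond character.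

What would you expect from the structures alone? The forecaster reasoned that both single bonds would break in one synchronous move with little charge separation, and it judged that such a move would be intrinsically costly. The pyridine ring should lower the barrier through conjugation with the forming diene. For the overall energy, the forecaster argued that the stability of carbon dioxide would more than pay for the two single bonds lost. The diene should also gain extended conjugation with the pyridine ring, and the forecaster expected the step to run downhill.

Now you need a number. Unless something else is named, an energy here is an electronic energy at ωB97M-V/def2-TZVP on geometries from B3LYP-D3(BJ)/def2-SVP in the gas phase, and a barrier is counted from the reactant at its lowest located minimum. For this saddle point the calculation arrives at a barrier in electronic energy above the reactant at its lowest located minimum at ωB97M-V/def2-TZVP//B3LYP-D3(BJ)/def2-SVP in the gas phase that comes to 48.7 kcal/mol. The blind forecast of 36.0 kcal/mol for the barrier in electronic energy above the reactant at its lowest located minimum at ωB97M-V/def2-TZVP//B3LYP-D3(BJ)/def2-SVP in the gas phase was 12.7 kcal/mol too low.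

What happens if you keep the structures and change the method? On the geometries optimised at B3LYP-D3(BJ)/def2-SVP, the saddle point's and those of the minima on both sides, the barrier in electronic energy above the reactant at its lowest located minimum in the gas phase comes to 40.1 kcal/mol at B3LYP-D3(BJ)/def2-SVP, 49.9 kcal/mol at M06-2X/def2-TZVP, 46.2 kcal/mol at PBE0-D3(BJ)/def2-SVP and 48.7 kcal/mol at ωB97M-V/def2-TZVP. How far does each change move the barrier from the starting method? Going from B3LYP-D3(BJ)/def2-SVP to M06-2X/def2-TZVP//B3LYP-D3(BJ)/def2-SVP, in electronic energy in the gas phase, raises the barrier, counted from the reactant at its lowest located minimum, by 9.8 kcal/mol. Likewise, going from B3LYP-D3(BJ)/def2-SVP to PBE0-D3(BJ)/def2-SVP//B3LYP-D3(BJ)/def2-SVP, in electronic energy in the gas phase, raises the barrier, counted from the reactant at its lowest located minimum, by 6.1 kcal/mol.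

Where does the step lead? The path ends with a 2.9 kcal/mol reaction energy in electronic energy between the minima at the two ends of the path at ωB97M-V/def2-TZVP//B3LYP-D3(BJ)/def2-SVP in the gas phase. The starting method gives a -2.2 kcal/mol reaction energy in electronic energy between the minima at the two ends of the path at B3LYP-D3(BJ)/def2-SVP in the gas phase. The calculation also holds a 1.8 kcal/mol reaction energy in electronic energy between the separate, relaxed molecules of the two sides at ωB97M-V/def2-TZVP//B3LYP-D3(BJ)/def2-SVP in the gas phase. The blind forecast of -10.0 kcal/mol for the reaction energy in electronic energy between the separate, relaxed molecules of the two sides at ωB97M-V/def2-TZVP//B3LYP-D3(BJ)/def2-SVP in the gas phase was 11.8 kcal/mol too low.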